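`c1c2c(SCC(N2C[CH2:5][C:6]([N:4]2[CH2:2]CSC[CH2:1]2)=[O:3])=O)ccc1`

Start with what sits on the moving part, C6-N4, in `c1c2c(SCC(N2C[CH2:5][C:6]([N:4]2[CH2:2]CSC[CH2:1]2)=[O:3])=O)ccc1`. C6 carries the carbonyl oxygen O3 and the methylene C5, and C5 leads along a chain of two methylene groups to the lactam nitrogen of a second ring system, where a benzene ring is fused to a six-membered ring holding sulfur. N4 carries the methylene carbons C1 and C2, which belong to a six-membered ring with a sulfur atom opposite N4. How high is the barrier to turning this bond? First, name the motion. No bond forms or breaks: this is a turn around the carbon-nitrogen bond in a tertiary amide. Follow the two ring carbons as the turn proceeds. In the starting form C1 stands on the side of O3, and in the final form C2 does. All the numbers here come from one place. The origin of the structures and energies is a neural network potential named OrbMol v2.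

Before seeing any calculation, the forecaster reasoned that swapping C1 and C2 gave almost the same structure, with only the distant chain breaking the symmetry, and pictured two ends close in energy and a nearly symmetric profile. The barrier, the forecaster thought, came mainly from losing the donation of the nitrogen lone pair into the carbonyl, and the gas phase offered no surroundings to stabilise the polar planar form, which kept it lower than in polar liquids. Starting from a plain dialkyl amide, the forecaster trimmed the estimate twice: C5 clashed with the ring methylene syn to it in the planar form, lifting the starting point, and the ring sulfur withdrew a little through the bonds, though the forecaster mistakenly thought the ring's easy pyramidalisation partly offset that, when easy pyramidalisation at nitrogen in fact lowers an amide's barrier too. At the saddle point the forecaster pictured N4 pyramidalised, with its lone pair roughly in the carbonyl plane and probably anti to O3, the lower of the two routes. The flexible chain and the lactam carbonyl seemed able to add only a little weak electrostatic help. Finally, the forecaster had C6-N4 stretching almost to a single bond while the carbonyl tightened slightly.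

Now the calculation. The potential aims to copy ωB97M-V with def2-TZVPD. The drawing makes C1 and C2 equivalent: the two ends differ only in how the rest is folded. Gas-phase electronic energy is meant, measured from the first minimum. The second minimum sits 1.0 kcal/mol below the first. The turn takes a barrier of 18.2 kcal/mol. The barrier belongs to a single initial conformer. The molecule then faces a barrier of 19.2 kcal/mol for the way back. The guess for the barrier, 15.5 kcal/mol, turned out 2.7 kcal/mol too low.

Now follow the atoms. In the starting form C6-N4 is 1.36 Å, at the top of the barrier 1.43 Å, in the final form 1.36 Å. The guess for the axis at the transition state, 1.45 Å, proved 0.02 Å too long. In the starting form C6-O3 is 1.22 Å, at the top of the barrier 1.21 Å, in the final form 1.22 Å. C6-C5 stands at 1.51 Å at the top of the barrier, against 1.52 Å in the starting form and 1.52 Å in the final form. The sum of the three bond angles at N4 reads about 340° at the top of the barrier, against 356° in the starting form and 358° in the final form. The torsion angle O3-C6-N4-C2 passes from about -165° through 63° at the top of the barrier to about 0°. The dihedral angle O3-C6-N4-C1 runs from about -5° in the starting form to -67° at the top of the barrier and to about -165° in the final form. At the top of the barrier both groups on N4 lean toward O3, one on each face of the carbonyl plane. Only one of the two paths over the top was computed.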